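In the reactant `C[C:6](=O)[NH:1]/[C:5](N)=[CH:8]/C`, N1-C6 has to break in both channels, and C6 has to form a new bond to carbon. N1 joins the carbonyl carbon C6 to C5; C5 carries an amino group and a double bond to C8, and C8 carries a methyl group. The fork lies in the partner that C6 receives and in what becomes of N1.

Channel 2 is drawn as `C[C:6](=O)[NH:1]/[C:5](N)=[CH:8]/C>>[H]/[N:1]=[C:5](\N)[CH:8](C)[C:6](C)=O`. Here C6-C8 forms and N1-C6 breaks, while C5-C8 drops to a single bond and N1-C5 rises to a double bond. One bond forms and one breaks in this channel. The product `[H]/[N:1]=[C:5](\N)[CH:8](C)[C:6](C)=O` holds no ring: C8 bears the methyl group and the acetyl group, and C5 bears the amino group and a double bond to N1.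

Channel 1 is drawn as `C[C:6](=O)[NH:1]/[C:5](N)=[CH:8]/C>>C[C:6](=O)[C@:5]1(N)[C@@H:8](C)[NH:1]1`. Here C6-C5 forms, N1-C8 forms and N1-C6 breaks, and C5-C8 drops to a single bond. Two bonds form in this channel and one breaks. The product `C[C:6](=O)[C@@:5]1(N)[NH:1][C@@H:8]1C` holds a three-membered ring. In that product N1 is bonded to both C5 and C8, and C5 bears the amino group and the acetyl group.

Both channels share one shape at the saddle point: the reacting atoms form a ring of four atoms. Three questions are open here. How far have the changing bonds come at each saddle point? How high is each barrier? In what do the two transition states differ?

For the change in each bond, the bond orders are of Wiberg's kind, in the IAO basis, at B3LYP-D3(BJ)/def2-SVP on the data set's geometries. Take channel 2, which shows C6-C8 at 2.06 Å and N1-C6 at 1.61 Å at the transition state of channel 2. How far have those two bonds come? The two forming and breaking bonds have made 41% of their change in bond order on average. Channel 1 has three bonds to look at, and it shows C6-C5 at 1.66 Å and N1-C8 at 2.11 Å and N1-C6 at 1.50 Å at the transition state of channel 1. The same question goes to these three. The three forming and breaking bonds have made 45% of their change in bond order on average.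

What do these two saddle points come to in energy? What follows is electronic energy at B3LYP-D3/TZVP in the gas phase wherever nothing else is named, with each barrier counted from the reactant as the data set optimised it on its own. The energies are the RGD1 data set's own, at B3LYP-D3/TZVP; the set assigned each saddle point to its reaction with a trained classifier and reports no path followed from any of them at a DFT level; bond orders and charges are ours, at B3LYP-D3(BJ)/def2-SVP on the data set's geometries. Set side by side, from channel 1 to channel 2 the barrier in electronic energy at B3LYP-D3/TZVP in the gas phase (above the reactant as the data set optimised it on its own) goes down by 42.4 kcal/mol, from 91.9 kcal/mol to 49.5 kcal/mol. Channel 2 has the lower barrier of the two channels told here.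

What sets the two transition states apart? How evenly have the changing bonds come in each? The synchronicity at the transition state of channel 2, 0.91, is larger than that at the transition state of channel 1, 0.74. Within channel 1, which bond stands out among the three? At the transition state of channel 1, C6-C5 is further along than N1-C8, and C6-C5 is further along than N1-C6 at the transition state of channel 1. Where does each transition state stand between its reactant and its product? The transition state is central in both channels. And what separates the two product sides in energy? The reaction energy in electronic energy at B3LYP-D3/TZVP in the gas phase (between the molecules of the two sides, each as the data set optimised it on its own) on channel 1, 28.3 kcal/mol, is higher than that on channel 2, 2.0 kcal/mol.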